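`Brc1ccc([CH2:1][OH:3])cc1.C1CC1[N:8]=[CH2:2]>>Brc1ccc([CH:1]=[O:3])cc1.C1CC1[NH:8][CH3:2]`

`C1COC([CH2:1][OH:3])O1.C1CC1[N:8]=[CH2:2]>>C1COC([CH:1]=[O:3])O1.C1CC1[NH:8][CH3:2]`

Read from left to right, both reactions drawn here are of one class: each is an uncatalysed transfer of two hydrogens from an alcohol to an imine.

One change between the two structures: the group on C1. The 4-bromophenyl member has a benzene ring there, with bromine across the ring from C1; the 1,3-dioxolan-2-yl member has a five-membered ring with two oxygens, joined to C1 through the ring carbon between them. Note to self: that group sits directly on C1, an atom that gives up a bond to hydrogen, and no bond inside the group changes. Everything else is shared. The alcohol in each member is a primary one: C1 carries the group, O3 with its hydrogen H3, and H1 plus one further hydrogen. The partner in both is the same imine, a methylene carbon C2 double-bonded to N8, with a cyclopropyl ring on N8. Bonds, for both reactions: H1-C1 breaks and H1-C2 forms, with H1 passing from carbon to carbon; O3-H3 breaks and H3-N8 forms, with H3 passing from oxygen to nitrogen. C1-O3 rises to a double bond, and C2-N8 drops to a single bond. Products: an aldehyde that keeps the group on C1, and a secondary amine, with N8 carrying the cyclopropyl ring, the former H3 and a methyl group built from C2 and the former H1.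

For either member a barrier is the height above the separated molecules; the numbers compared are electronic energies at B3LYP-D3(BJ)/def2-SVP; two barriers that lie 1.0 kcal/mol or less apart count as too close to call; the energies in both media rest on the geometries optimised in the gas phase.

The 4-bromophenyl member comes to a barrier of 17.1 kcal/mol in the gas phase, the 1,3-dioxolan-2-yl member to one of 18.8 kcal/mol: the two lie 1.7 kcal/mol apart, and the 4-bromophenyl member has the lower barrier.

In a conductor-like polarizable continuum model of toluene the calculation gives 17.9 kcal/mol for the 4-bromophenyl member and 19.7 kcal/mol for the 1,3-dioxolan-2-yl member; the 4-bromophenyl member's is the lower by 1.8 kcal/mol.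

The barriers move by +0.8 kcal/mol for the 4-bromophenyl member and by +0.9 kcal/mol for the 1,3-dioxolan-2-yl member between the gas phase and the conductor-like model of toluene; the gap, the 1,3-dioxolan-2-yl member's barrier less the 4-bromophenyl member's, goes from +1.7 kcal/mol to +1.8 kcal/mol: a move of 0.1 kcal/mol.

Across 192 counted pairs of 189 reactions in this class, a single barrier moves by a median of 0.8 kcal/mol, the gap of a pair by a median of 0.2 kcal/mol, signs left aside; eight of ten gaps stay within 0.4 kcal/mol; 103 of the pairs have a gap that is called in the gas phase: in the conductor-like model of toluene the order is kept in 88 of these, turned round in none and too close to call in 15; the class's count takes in this pair too.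

For a further pair of this class, the gap in the conductor-like model of toluene is usually found within 0.4 kcal/mol of the gap in the gas phase; the barriers themselves move at least twice as far: 0.8 kcal/mol in the median against 0.2 kcal/mol; these numbers leave aside how near the continuum model comes to the truth.

The gap of this pair moves by 0.1 kcal/mol, which lies within the 0.4 kcal/mol that covers eight cases of ten; the pair's order holds: the 4-bromophenyl member has the lower barrier in the gas phase and in the conductor-like model of toluene.

How often such an estimate holds was counted on some computed cases of the class; for further cases it may hold less often.

With the geometries unchanged, a better level, ωB97M-V/def2-TZVP, gives gas-phase barriers of 27.7 kcal/mol for the 4-bromophenyl member and 29.7 kcal/mol for the 1,3-dioxolan-2-yl member.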